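Student: How much does the barrier of this step depend on the level of theory when the structures stay the same?

Tutor: Start with the drawing: `CC(=O)/[CH:6]=[N+:9](\C)[CH2-:3].C[C:4]#[C:1]C(F)F>>CC(=O)[C@H:6]1[N:9](C)[CH2:3][C:1](C(F)F)=[C:4]1C`. On the left, C6 carries a hydrogen and a carbonyl group, and the carbonyl carbon in turn bears a methyl group. C6 is doubly bonded to N9. N9 carries a methyl group and a formal positive charge, and its remaining neighbour is the methylene end C3, with a formal negative charge. In the second molecule, C4 and C1 are joined by a triple bond, with a methyl group on C4 and a difluoromethyl group on C1. The two ends of each partner therefore bear different groups, and the drawing pairs them in one particular way: C6 meets C4, and C3 meets C1.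

As drawn, from left to right, this step is a 1,3-dipolar cycloaddition of an azomethine ylide to an alkyne.

On the right, C6-C4 and C3-C1 are new bonds, C4-C1 is drawn double, and C6-N9 is drawn single. The ring of the product has five atoms: C6, N9, C3, C1 and C4.

The saddle point and the minima on both sides were optimised at B3LYP-D3(BJ)/def2-SVP, and each other level is a single point on those structures. Three questions are open. Which way does each other level move the barrier, and by how much? How high is the barrier at each level? What does each level give for the reaction energy?

Unless the sentence names something else, read every energy as electronic energy at B3LYP-D3(BJ)/def2-SVP in the gas phase and every barrier as measured from the complex of the two partners.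

Take the shifts now. For the level that changes the basis set alone, going from B3LYP-D3(BJ)/def2-SVP to B3LYP-D3(BJ)/def2-TZVP//B3LYP-D3(BJ)/def2-SVP, in electronic energy in the gas phase, moves the barrier, counted from the complex of the two partners, by 0.4 kcal/mol: the two values count as about the same. Then come two levels that share their functional and differ in basis set. For the first of them, going from B3LYP-D3(BJ)/def2-SVP to M06-2X/6-31G(d)//B3LYP-D3(BJ)/def2-SVP, in electronic energy in the gas phase, moves the barrier, counted from the complex of the two partners, by 0.4 kcal/mol: the two values count as about the same. For the second, going from B3LYP-D3(BJ)/def2-SVP to M06-2X/def2-TZVP//B3LYP-D3(BJ)/def2-SVP, in electronic energy in the gas phase, moves the barrier, counted from the complex of the two partners, by 0.8 kcal/mol: the two values count as about the same. The next level keeps the basis set of the geometry's own level and changes the functional, and going from B3LYP-D3(BJ)/def2-SVP to PBE0-D3(BJ)/def2-SVP//B3LYP-D3(BJ)/def2-SVP, in electronic energy in the gas phase, lowers the barrier, counted from the complex of the two partners, by 1.9 kcal/mol.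

And the barriers themselves, in that same order, with one further level at the end? One set of structures, the saddle point and the minima on both sides as optimised at B3LYP-D3(BJ)/def2-SVP, gives a barrier in electronic energy above the complex of the two partners in the gas phase of 9.0 kcal/mol at B3LYP-D3(BJ)/def2-SVP, 9.4 kcal/mol at B3LYP-D3(BJ)/def2-TZVP, 8.6 kcal/mol at M06-2X/6-31G(d), 9.8 kcal/mol at M06-2X/def2-TZVP, 7.1 kcal/mol at PBE0-D3(BJ)/def2-SVP and 10.0 kcal/mol at ωB97X-D/6-311+G(d,p).

Now the two ends of the path: how far apart are the minima? The geometry's own level shows a reaction energy that comes to -55.6 kcal/mol in electronic energy between the minima at the two ends of the path at B3LYP-D3(BJ)/def2-SVP in the gas phase. The level with the other basis set brings a reaction energy that comes to -50.6 kcal/mol in electronic energy between the minima at the two ends of the path at B3LYP-D3(BJ)/def2-TZVP//B3LYP-D3(BJ)/def2-SVP in the gas phase. The next level brings a reaction energy that comes to -64.7 kcal/mol in electronic energy between the minima at the two ends of the path at M06-2X/6-31G(d)//B3LYP-D3(BJ)/def2-SVP in the gas phase. Its partner with the other basis set shows a reaction energy that comes to -57.9 kcal/mol in electronic energy between the minima at the two ends of the path at M06-2X/def2-TZVP//B3LYP-D3(BJ)/def2-SVP in the gas phase. The level that keeps the basis set of the geometry's own level and changes the functional shows a reaction energy that comes to -66.2 kcal/mol in electronic energy between the minima at the two ends of the path at PBE0-D3(BJ)/def2-SVP//B3LYP-D3(BJ)/def2-SVP in the gas phase. The final level brings a reaction energy that comes to -62.5 kcal/mol in electronic energy between the minima at the two ends of the path at ωB97X-D/6-311+G(d,p)//B3LYP-D3(BJ)/def2-SVP in the gas phase.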